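The step, start to end: `[Pd+:4](<-[OH:2][B-:5]1([c:1]2ccc(cc2)F)OCCO1)([c:6]1c(/N=c2/n(C)c(cs2)CC(=O)Nc2ccc(cc2)CC)ccc(c1)F)<-[P:3](C(C)(C)C)(C)C(C)(C)C>>[Pd:4](<-[P:3](C)(C(C)(C)C)C(C)(C)C)([c:1]1ccc(F)cc1)(<-[OH:2][B:5]1OCCO1)[c:6]1cc(F)ccc1/N=c1\scc(n1C)CC(Nc1ccc(cc1)CC)=O`

Start at the ethyl group on the anilide ring and walk through the amide and its methylene to the thiazoline ring, then out through the imine nitrogen to the fluorinated benzene ring, whose carbon C6 sits on Pd4. Pd4 carries di-tert-butylmethylphosphine through P3. Pd4 also holds the hydroxyl oxygen O2, and O2 sits on B5, which carries the glycol ring and, through C1, the fluorophenyl group. The change drawn is a transmetalation from a bound boronate. C1 leaves B5 for Pd4. OrbMol v2 (a neural network potential) gave the structures and energies. C1 already touches Pd4 at the start, though the drawing shows no bond between the two. This is a single step of the cycle, from a complex treated as formed.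

The forecaster read the start as a cationic palladium square tethered to a negative tetrahedral borate, with the aryl group already leaning toward the metal. Most of the reorganisation seemed paid for, leaving C1 to slide from a loose pi-type contact into a true sigma bond while B5 relaxed to trigonal. The forecaster saw C1 made nucleophilic by the electron-rich fluoroaryl group and the anionic boron, and saw the glycol oxygens feeding the emerging neutral boron. The strained ring of palladium, oxygen, boron and carbon, along with the phosphine opposite C1 weakening the new bond, argued for a modest barrier rather than a negligible one. The step looked clearly downhill, as charge separation collapsed in the gas phase, a strong metal-aryl bond replaced a weak borate carbon bond and boron regained planar conjugation, while O2 turning into a weaker donor trimmed the gain. The saddle point was placed early to middling, with C1 already near its final distance from palladium and C1-B5 stretched well past a normal single bond yet unbroken.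

The potential was fitted to ωB97M-V in def2-TZVPD. Now the bonds around the metal. At the transition state C1 stands opposite P3, and O2 opposite C6. Pd4-C1 goes from 2.34 Å before the step to 2.15 Å in the transition structure and to 2.03 Å after the step. The forecast of 2.23 Å for the forming bond at the saddle point turned out 0.08 Å too long. Before the step C1-B5 is 1.64 Å, at the saddle point 2.00 Å. The forecast of 1.88 Å for the breaking bond at the saddle point turned out 0.12 Å too short. B5-O2 reads 1.46 Å in the transition structure, against 1.56 Å before the step and 1.38 Å after the step. Before the step Pd4-O2 is 2.14 Å, at the transition state 2.18 Å, and at the transition state Pd4-C6 stands at 1.98 Å; it is 1.97 Å before the step and 1.97 Å after the step. The angle C6-Pd4-O2 stays at 170° throughout, and before the step the angle C6-Pd4-C1 is 103°, at the saddle point 92°, after the step 83°.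

Barriers start from the first minimum, in gas-phase electronic energy. The step takes a climb of 11.6 kcal/mol to the saddle point. A single starting conformer underlies the barrier. The guess for the barrier, 10.0 kcal/mol, proved 1.6 kcal/mol too low. The end lies 3.1 kcal/mol below the start, which leaves a barrier of 14.7 kcal/mol for the way back. The forecast of -14.0 kcal/mol for end minus start turned out 10.9 kcal/mol too low.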